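Groups on the reacting atoms first, straight off the drawing: `O[CH:1]=[O:4].C=C[CH:9]([NH2:5])[CH3:3]>>[H]/[N:5]=[CH:9]/C=C.O[CH:1]([OH:4])[CH3:3]`. Sorted by what happens to the bonds, this step stands with steps that start from two molecules, from a public data set, recomputed alike, in which likewise a carbon-carbon bond forms, a hydrogen-oxygen bond forms, a carbon-carbon bond breaks, a hydrogen-nitrogen bond breaks, a carbon-nitrogen single bond becomes a double bond and a carbon-oxygen double bond becomes a single bond. Membership goes by the changing bonds and by which of them share an atom, not by what else the molecules bear; the largest member has 10 non-hydrogen atoms. The left-hand molecule is formic acid: C1 carries a hydroxyl group and one hydrogen besides its double bond to O4. The partner is an amine whose C9 carries N5, a vinyl group, the methyl carbon C3 and one hydrogen. N5 bears H5 and another hydrogen, and C3 bears three hydrogens. On the carbon skeleton, C1-C3 forms between the formic acid carbon and the methyl carbon, and C3-C9 breaks. H5 goes from nitrogen to oxygen: H5-N5 breaks and O4-H5 forms. C9-N5 rises to a double bond and C1-O4 drops to a single bond. At the saddle point C1, O4, H5, N5, C9 and C3 make a ring of six atoms. The products are an imine, with C9 holding the vinyl group and its hydrogen and N5 its remaining hydrogen, and a diol, with C1 bearing two hydroxyl groups, one hydrogen and the methyl group. The geometries come from B3LYP-D3(BJ)/def2-SVP; the barriers, electronic energies in the gas phase, count from the separated molecules. 72.6 kcal/mol at B3LYP/def2-SVP, 66.2 kcal/mol at B3LYP-D3(BJ)/def2-SVP: this step's barrier moves by -6.4 kcal/mol between the two. Over 98 steps of the class, computed alike, that change has a median of -7.1 kcal/mol; its middle eight tenths run from -8.4 kcal/mol to -5.4 kcal/mol: this step lies inside that span. An estimate for a next step of the class computed alike: its barrier at B3LYP/def2-SVP and the class's median on top, 1.7 kcal/mol either way, for the barrier at B3LYP-D3(BJ)/def2-SVP; eight of ten or more of the counted steps bear that out. With nothing added this step's barriers at B3LYP/def2-SVP and at B3LYP-D3(BJ)/def2-SVP lie 6.4 kcal/mol apart; with the median added the sum reads 65.5 kcal/mol and misses by 0.7 kcal/mol: within the allowance. The 98 steps counted include this step.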